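Student: If a paper quotes a barrier for this rearrangement, how far does that number depend on the level that was used?

Tutor: Let us begin with the molecule itself, `C/[CH:1]=[CH:7]/[CH2:8][O:4]/[CH:5]=[CH:3]/C(F)(F)F`. It is an ether. On one side of O4 stands the methylene carbon C8, which is joined to C7, and C7 is double-bonded to C1, the carbon that carries a methyl group. On the other side of O4 stands C5, double-bonded to C3, and C3 carries the trifluoromethyl group. Now look at the product, `C[C@H:1]([CH:7]=[CH2:8])[C@H:3](C(F)(F)F)[CH:5]=[O:4]`. C3-C1 forms as a new bond between the two substituted carbons, and O4-C8 breaks. C5-O4 rises to a double bond, which gives the aldehyde group, and C8-C7 rises to a double bond, which gives the terminal vinyl group. C3-C5 drops to a single bond, and C7-C1 drops to a single bond as well. C1 and C3 both become stereocentres, one with the methyl group and one with the trifluoromethyl group.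

At the saddle point the reacting atoms form a ring of six atoms, in a chair shape. The saddle point and the minima on both sides were optimised at B3LYP-D3(BJ)/def2-SVP; every other level is a single point on those structures.

What does your question then ask? By how much does the barrier differ when we go from the level of the geometry to each of the other two? And how high is it at each of them?

A word on conventions before any energy: unless something else is named, an energy here is an electronic energy at B3LYP-D3(BJ)/def2-SVP in the gas phase, and a barrier is counted from the reactant at its lowest located minimum.

Take the shifts one level at a time. For the same method without its added term, in electronic energy in the gas phase, the change from B3LYP-D3(BJ)/def2-SVP to B3LYP/def2-SVP//B3LYP-D3(BJ)/def2-SVP raises the barrier, counted from the reactant at its lowest located minimum, by 4.7 kcal/mol. For the remaining level, in electronic energy in the gas phase, the change from B3LYP-D3(BJ)/def2-SVP to ωB97M-V/def2-TZVP//B3LYP-D3(BJ)/def2-SVP raises the barrier, counted from the reactant at its lowest located minimum, by 6.5 kcal/mol.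

Now the barriers themselves, in that order of levels: keeping the structures of the saddle point and of the minima on both sides as B3LYP-D3(BJ)/def2-SVP gave them, the barrier in electronic energy above the reactant at its lowest located minimum in the gas phase is 27.3 kcal/mol at B3LYP-D3(BJ)/def2-SVP, 32.1 kcal/mol at B3LYP/def2-SVP and 33.8 kcal/mol at ωB97M-V/def2-TZVP.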